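`CC[C:5]([C:7](C)=[CH2:3])=[CH2:6].[CH2:8]=[O:4]>>CC[C:5]1=[C:7](C)[CH2:3][CH2:8][O:4][CH2:6]1`

`CO[C:5]([C:7](C)=[CH2:3])=[CH2:6].[CH2:8]=[O:4]>>CO[C:5]1=[C:7](C)[CH2:3][CH2:8][O:4][CH2:6]1`

The two reactions shown share their class: either one, taken from left to right as drawn, is a hetero-Diels-Alder reaction of a diene with a heterodienophile.

The single change between the two structures is the group on C5: the ethyl member carries an ethyl group there, the methoxy member a methoxy group. On the left-hand side of each reaction stand two molecules: an open-chain diene, with its double bonds between C3 and C7 and between C5 and C6, and formaldehyde, made up of C8 and O4 with its hydrogens. On the right-hand side stands one molecule, a six-membered ring of C3, C8, O4, C6, C5 and C7. Two new bonds close that ring, C3-C8 and C6-O4. C3-C7, C5-C6 and C8-O4 each drops to a single bond, and C7-C5 rises to a double bond. On both sides the changed group stands on C5, an atom whose bonds change: on the left it is an inner carbon of the diene, on the right a ring carbon next to C6.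

For both members the reaction energy is taken between the separate, relaxed molecules of the two sides, right-hand side less left-hand side; the same structures, optimised at B3LYP-D3(BJ)/def2-SVP, are used for both kinds of energy, and the harmonic frequencies come from that level; the four reaction energies are computed at B3LYP-D3(BJ)/def2-SVP for the gas phase; reaction energies are ranked with their signs, the more negative being the lower, and not ranked at 1.0 kcal/mol or less apart; the zero-point-corrected energy of a molecule is its electronic energy together with what its harmonic vibrations hold at absolute zero.

In electronic energy the reaction energy of the ethyl member is -33.3 kcal/mol and that of the methoxy member -28.0 kcal/mol: the ethyl member is lower in reaction energy by 5.3 kcal/mol.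

The reaction energies in the zero-point-corrected energy are -27.5 kcal/mol (the ethyl member) and -22.3 kcal/mol (the methoxy member); the two differ by 5.2 kcal/mol, with the ethyl member the lower.

Run the methoxy member's reaction forwards and the ethyl member's backwards, on paper: the energy of that exchange is the methoxy member's reaction energy less the ethyl member's.

On going from electronic energy to the zero-point-corrected energy the reaction energy of the ethyl member shifts by +5.8 kcal/mol, the one of the methoxy member by +5.7 kcal/mol; the difference was +5.3 kcal/mol and becomes +5.2 kcal/mol: a change of 0.1 kcal/mol.

For this class the count runs over 479 pairs, which draw on 470 reactions: a pair's difference changes by a median of 0.2 kcal/mol, against 5.2 kcal/mol for a reaction energy alone, both as sizes; in eight pairs out of ten the change is 0.4 kcal/mol or less; ranking is possible in electronic energy for 337 pairs: in the zero-point-corrected energy the ranking comes out the same in 329, opposite in none, too close to call in 8; this pair is part of that count.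

Looking ahead to the next pair of this class, estimate the difference in the zero-point-corrected energy by the one in electronic energy; eight times out of ten the two lie within 0.4 kcal/mol; of the 337 ranked pairs the ranking survives in 329; for a single reaction energy the median shift is 5.2 kcal/mol, two times the difference's 0.2 kcal/mol or more; what is measured is the change of the kind of energy, not the error of the harmonic treatment.

Carried over unchanged, this pair's difference would be off by 0.1 kcal/mol, within the 0.4 kcal/mol allowed; the ethyl member stays the lower member, in electronic energy and in the zero-point-corrected energy.

How often such an estimate holds was counted on some computed cases of the class; for further cases it may hold less often.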